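The bonds to be made and changed are named by the atom labels of this reaction: `CCC[C:2](CCC)=[C:1]=O.[CH:4]#[CH:8]>>CCC[C:2]1(CCC)[C:1](=O)[CH:4]=[CH:8]1`.

As drawn, from left to right, this step is a [2+2] cycloaddition of a ketene with an alkyne to a cyclobutenone.

Two new bonds have to be made: C2-C8 and C1-C4. Neither molecule loses an atom, and no bond is cut outright. C2-C1 drops to a single bond, and the triple bond C4-C8 becomes a double bond.

In the ketene, C2 is the substituted carbon. It bears two propyl groups, each a straight chain of three carbons, and its double bond to C1 is its only other link. C1 bears neither carbon substituent nor hydrogen: it is bonded to C2 and, by a double bond, to the oxygen. That carbon-oxygen double bond is drawn the same on both sides of the arrow, and the propyl chains hold no bond that changes. The other molecule is acetylene. C4 and C8 are joined by the triple bond, and each bears one hydrogen and nothing else, so the two ends of the alkyne are alike as drawn and only the labels tell them apart. C2, the carbon with the propyl groups, pairs with C8, and C1 pairs with C4.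

The product has a new four-membered ring of C2, C1, C4 and C8. C2 now bears four carbons: its two propyl groups, C1 and C8. C1 is a ketone carbon inside the ring, and C4 and C8 each still bear one hydrogen.

Barriers from the separated molecules, in electronic energy, in the gas phase, on geometries optimised at B3LYP-D3(BJ)/def2-SVP.

+2.5 kcal/mol: by so much this step's barrier moves from B3LYP-D3(BJ)/def2-SVP, 25.9 kcal/mol, to B3LYP-D3(BJ)/def2-TZVP, 28.4 kcal/mol.

Over 51 steps of the class, computed alike, that change has a median of +2.9 kcal/mol; its middle eight tenths run from +2.2 kcal/mol to +3.8 kcal/mol: this step lies inside that span.

What to allow for on a next step of this class computed alike: 0.9 kcal/mol around the barrier at B3LYP-D3(BJ)/def2-SVP with the class's median added, as in eight of ten or more of these steps.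

This step's own sum, 28.8 kcal/mol, misses its barrier at B3LYP-D3(BJ)/def2-TZVP by 0.4 kcal/mol: within the allowance; without the median added the miss is 2.5 kcal/mol; this step is one of the 51 steps counted.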